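How high is the barrier of this step, and which number should I quote when several are on offer?

Let us begin with the drawing: `O=[C:2]=[CH:6]/[CH:1]=[C:9](/c1ccco1)[CH:5]=[CH2:4]>>O=[C:2]1[CH2:4][CH:5]=[C:9](c2ccco2)[CH:1]=[CH:6]1`. On the left, C2 is the central carbon of a ketene group, bonded to the oxygen and double-bonded to C6. C6 is joined to C1, and C1 is double-bonded to C9. C9 carries the furyl group and is also joined to C5, which is double-bonded to the methylene end C4. On the right, the drawing shows a ring ketone with six ring atoms, and the furyl group is still attached. The bonds change like this: C2-C4 forms, C6-C1 and C9-C5 rise to double bonds, and C2-C6, C1-C9 and C5-C4 drop to single bonds. As drawn, from left to right, this step is a six-electron ring closure of a dienylketene to a cyclohexa-2,4-dienone.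

Here is what a forecaster working from the structures alone expected. The forecaster reasoned that a ketene end should make this closure much easier than that of an ordinary hexatriene. It reasoned that the ketene carbon C2 would be electrophilic and that the terminal methylene C4 would attack it. The forecaster mistakenly took the furyl group on C9 to push density toward C4, though its pi donation goes toward C1 instead, and so expected the group to ease the climb slightly further. It judged that trading a high-energy ketene for a conjugated ketone and a new carbon-carbon sigma bond should be clearly downhill even at the cost of one pi bond.

Now to your question. One saddle point can be quoted as several numbers, all correct, so the terms come first. Throughout, barriers are counted from the minimum at the reactant end of the path; unless something else is named they are given in electronic energy, in the gas phase, at ωB97M-V/def2-TZVP//B3LYP-D3(BJ)/def2-SVP. The calculation finds a barrier of 10.9 kcal/mol in electronic energy above the minimum at the reactant end of the path at ωB97M-V/def2-TZVP//B3LYP-D3(BJ)/def2-SVP in the gas phase. The blind forecast of 14.0 kcal/mol for the barrier in electronic energy above the minimum at the reactant end of the path at ωB97M-V/def2-TZVP//B3LYP-D3(BJ)/def2-SVP in the gas phase was 3.1 kcal/mol too high.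

The level of theory is the next thing to vary. Keeping the structures of the saddle point and of the minima on both sides as B3LYP-D3(BJ)/def2-SVP gave them, the barrier in electronic energy above the minimum at the reactant end of the path in the gas phase is 7.0 kcal/mol at B3LYP-D3(BJ)/def2-SVP, 10.8 kcal/mol at M06-2X/6-311+G(d,p), 9.6 kcal/mol at M06-2X/6-31G(d), 9.9 kcal/mol at ωB97X-D/def2-SVP and 10.9 kcal/mol at ωB97M-V/def2-TZVP. Each of these can be read against the number from the level that made the geometries. In electronic energy in the gas phase, the change from B3LYP-D3(BJ)/def2-SVP to M06-2X/6-31G(d)//B3LYP-D3(BJ)/def2-SVP raises the barrier, counted from the minimum at the reactant end of the path, by 2.6 kcal/mol. Likewise, in electronic energy in the gas phase, the change from B3LYP-D3(BJ)/def2-SVP to M06-2X/6-311+G(d,p)//B3LYP-D3(BJ)/def2-SVP raises the barrier, counted from the minimum at the reactant end of the path, by 3.8 kcal/mol. The remaining comparison runs the same way: in electronic energy in the gas phase, the change from B3LYP-D3(BJ)/def2-SVP to ωB97X-D/def2-SVP//B3LYP-D3(BJ)/def2-SVP raises the barrier, counted from the minimum at the reactant end of the path, by 2.9 kcal/mol.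

Last comes the surrounding medium, tried with two continuum treatments of two solvents. Going from the gas phase to a conductor-like polarizable continuum model of toluene at B3LYP-D3(BJ)/def2-SVP, in electronic energy, moves the barrier, counted from the minimum at the reactant end of the path, by 0.1 kcal/mol, which counts as about the same. Next, going from the gas phase to the SMD (solvation model based on density) continuum model of toluene at B3LYP-D3(BJ)/def2-SVP, in electronic energy, moves the barrier, counted from the minimum at the reactant end of the path, by 0.4 kcal/mol, which counts as about the same. With the other solvent, going from the gas phase to a conductor-like polarizable continuum model of acetonitrile at B3LYP-D3(BJ)/def2-SVP, in electronic energy, moves the barrier, counted from the minimum at the reactant end of the path, by 0.2 kcal/mol, which counts as about the same. Its second treatment completes the set: going from the gas phase to the SMD (solvation model based on density) continuum model of acetonitrile at B3LYP-D3(BJ)/def2-SVP, in electronic energy, moves the barrier, counted from the minimum at the reactant end of the path, by 0.5 kcal/mol, which counts as about the same.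

That leaves where the step leads. The path ends with a reaction energy of -27.4 kcal/mol in electronic energy between the minima at the two ends of the path at B3LYP-D3(BJ)/def2-SVP in the gas phase. The calculation also reports a reaction energy of -27.7 kcal/mol in electronic energy between the minima at the two ends of the path at ωB97M-V/def2-TZVP//B3LYP-D3(BJ)/def2-SVP in the gas phase. The blind forecast of -17.0 kcal/mol for the reaction energy in electronic energy between the minima at the two ends of the path at ωB97M-V/def2-TZVP//B3LYP-D3(BJ)/def2-SVP in the gas phase was 10.7 kcal/mol too high.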